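The question is which bonds change in the step `c12ccccc1cccc2C[C@H](C/C=C/C#CC([C:3]([O-:9])=O)(C)C)C.C[CH2:8][Br:2]>>c12c(cccc1cccc2)C[C@H](C/C=C/C#CC([C:3]([O:9][CH2:8]C)=O)(C)C)C.[Br-:2]`, what the transition state looks like and how high the barrier is.

On the left, O9 is an oxygen of the carboxylate group and bears the negative charge as drawn, and C3 is the carbon of that group. Next to C3 stands a carbon with two methyl groups, which also carries the carbon-carbon triple bond. The chain then holds a carbon-carbon double bond, a stereocentre and, at its other end, two fused six-membered rings. In the bromoethane, C8 is a methylene carbon that bears Br2, a methyl group and two hydrogens.

What happens here is a displacement of halide from an alkyl halide by a carboxylate.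

One bond forms, O9-C8, and one bond breaks, C8-Br2. In the product, O9 lies between C3 and C8 in an ethyl ester group, and Br2 is a bromide ion with the negative charge.

How long is C8-Br2 on the reactant side? The reactants have C8-Br2 at 1.98 Å at the reactant end of the path. And what do the two bonds measure at the transition state? The transition state shows 2.08 Å for O9-C8 and 2.45 Å for C8-Br2 at the saddle. The product has O9-C8 measuring 1.46 Å at the end of the path.

For the next question, GFN2-xTB provided the Wiberg bond orders and the charges. What bond orders go with those lengths at the transition state? The computation gives an O9-C8 bond order of 0.29 at the saddle and a C8-Br2 bond order of 0.53. C3-O9 is the third bond to ask about: it is drawn single on both sides, and O9 is the atom that forms the new bond. The computed structure has a C3-O9 bond order of 1.41.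

Which partner gives up electrons, and which takes them up? The substrate has given up charge at the transition state, and the bromoethane has taken up charge at the transition state.

What remains is the height of the barrier, and for this, the scale is gas-phase free energy (low modes after Grimme, 1 atm and 298 K), from the complex of the two partners, unless said otherwise. The coordinates and energies were obtained with OrbMol v2 (a neural network potential). For this step the computation gives a barrier that comes to 15.2 kcal/mol. A single initial conformer stands behind the barrier. The potential mimics ωB97M-V in def2-TZVPD.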